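The forecaster saw the structures and the bonds that change, and it saw no number of the calculation. Everything starts from the step as drawn: `CO/[CH:8]=[CH:2]/[CH:7]=[CH:1]\[CH2:5]OC>>CO[CH2:8]/[CH:2]=[CH:7]\[CH:1]=[CH:5]\OC`. H5 starts on C5, which also carries a methoxy group. C5 is joined to C1, C1 is double-bonded to C7, C7 is joined to C2, and C2 is double-bonded to C8, which carries the other methoxy group. On the right of the arrow H5-C8 forms and H5-C5 breaks, while C5-C1 and C7-C2 rise to double bonds and C1-C7 and C2-C8 drop to single bonds.

As drawn, from left to right, this step is a [1,5]-sigmatropic hydrogen shift. The molecules on the two sides of this step are the same, though atoms have changed places: the step is degenerate.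

What has to be known? Three things: how far H5 stands from each of the two carbons at the saddle point, how high the saddle point lies, and where on the path it sits. The forecaster reasoned that the methoxy groups would tip the balance toward neither end. The forecaster thought that their lone pairs should conjugate with the delocalized chain of the transition state. The forecaster judged that the reactant should gain slightly from conjugation too. It expected a barrier somewhat below that of the same shift without methoxy groups. The forecaster pictured H5-C5 and H5-C8 at the transition state as equal partial bonds stretched beyond a normal single bond and still clearly bonding. The forecaster reasoned that the transition state would be central because the step would exchange the roles of C5 and C8.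

Now the structures themselves. Where does the hydrogen begin? The computed reactant has H5-C5 at 1.11 Å at the reactant end of the path. How far has that bond stretched at the top of the path? The calculation then has H5-C5 at 1.45 Å at the transition state; the forecast of 1.45 Å for H5-C5 is exactly the calculated value and counts as a hit. For the receiving carbon the optimised structure shows H5-C8 at 1.45 Å. The forecast of 1.45 Å for H5-C8 is exactly the calculated value and counts as a hit. The path closes on H5-C8 at 1.11 Å at the product end of the path.

What has to be known next is the height of the path. The setting, unless another is named: enthalpy, PBE0-D3(BJ)/def2-SVP//B3LYP-D3(BJ)/def2-SVP, the gas phase, with a barrier measured from the minimum at the reactant end of the path. The calculation yields a 0.0 kcal/mol reaction energy at PBE0-D3(BJ)/def2-SVP//B3LYP-D3(BJ)/def2-SVP in the gas phase, in enthalpy, between the minima at the two ends of the path. In the calculation the climb comes out as a barrier of 27.1 kcal/mol at PBE0-D3(BJ)/def2-SVP//B3LYP-D3(BJ)/def2-SVP in the gas phase, in enthalpy, above the minimum at the reactant end of the path. The blind forecast of 32.0 kcal/mol for the barrier in enthalpy above the minimum at the reactant end of the path at PBE0-D3(BJ)/def2-SVP//B3LYP-D3(BJ)/def2-SVP in the gas phase lies 4.9 kcal/mol over the calculated value.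

The remaining question is where on the path the saddle point sits, and for that the bond orders are needed. By bond order is meant the Wiberg bond order in the IAO basis, by charge the IAO charge, at B3LYP-D3(BJ)/def2-SVP. For the two bonds to the migrating hydrogen the computed structure shows H5-C8 with a bond order of 0.45 at the transition state and H5-C5 with a bond order of 0.45. The outer carbon-carbon bonds of the chain are C5-C1 with a bond order of 1.30 and C2-C8 with a bond order of 1.30. The inner ones are C7-C2 with a bond order of 1.46 and C1-C7 with a bond order of 1.46.

Do the atoms at the ends of the shift carry charge? The carbon that gives up the hydrogen shows C5 with a charge of -0.04 e at the reactant end of the path and C5 with a charge of 0.02 e at the transition state. The receiving carbon shows C8 with a charge of 0.07 e at the reactant end of the path and C8 with a charge of 0.02 e at the transition state. The hydrogen itself has H5 with a charge of 0.11 e at the reactant end of the path and H5 with a charge of 0.09 e at the transition state.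

How far have the bonds come? Along the path the bonds change in one stage, and along the path H5-C5 and H5-C8 change together. H5-C8 stands at 48% of its change in bond order at the transition state, and H5-C5 stands at 52% of its change in bond order. On average the two forming and breaking bonds stand at 50% of their change in bond order. The blind forecast that the transition state would be central holds: the saddle point is central.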